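In `C=C/[CH:4]=[N+:1](/C)[O-:6]` a vinyl group sits on C4, a methyl group sits on N1, and O6 is bonded to N1 alone. N1 carries the formal positive charge and O6 the formal negative one. In `C[C:9](C(F)(F)F)=[CH2:2]` C9 bears a methyl group and a trifluoromethyl group, while C2 is a methylene end. The reaction as drawn is `C=C/[CH:4]=[N+:1](/C)[O-:6].C[C:9](C(F)(F)F)=[CH2:2]>>C=C[C@H:4]1[N:1](C)[O:6][CH2:2][C@@:9]1(C)C(F)(F)F`.

As drawn, from left to right, this step is a 1,3-dipolar cycloaddition of a nitrone to an alkene.

Reading the two sides against each other, C4 is joined to C9 and O6 to C2: two bonds form, one at each end of the partners. C4-N1 drops to a single bond, and C9-C2 drops to a single bond. N1-O6 is drawn single on both sides. The drawn product has a ring of five atoms, in the sequence C4, N1, O6, C2, C9. The formal charges on N1 and O6 are gone from it. The vinyl group stays on C4 with its double bond as drawn, and the methyl and trifluoromethyl groups both stay on C9, so C4 and C9 are the two stereocentres of the ring.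

Energies and distances lie beyond what the drawing shows, and for them we turn to the calculation. Unless something else is named, barriers are counted from the complex of the two partners and given in electronic energy, in the gas phase, at B3LYP-D3(BJ)/def2-SVP. Bond orders are Wiberg bond orders in the IAO basis. The path has a single stage.

Where along the way between the two sides does the transition state lie? The transition state comes at 56% of the stretch of the path in which the bonds change.

What are the distances between C4 and C9 and between O6 and C2 at that saddle point, and what bond orders do these pairs have there? The point at 56% of the stretch of the path in which the bonds change has an electronic energy at B3LYP-D3(BJ)/def2-SVP in the gas phase of 21.1 kcal/mol above the complex of the two partners, with 2.24 Å for C4-C9 (bond order 0.37), 1.93 Å for O6-C2 (0.48).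

How high is the barrier to this step? The calculation gives a barrier of 21.1 kcal/mol in electronic energy above the complex of the two partners at B3LYP-D3(BJ)/def2-SVP in the gas phase, and next to it stands a barrier of 23.8 kcal/mol in electronic energy above the complex of the two partners at ωB97M-V/def2-TZVP//B3LYP-D3(BJ)/def2-SVP in the gas phase.

How far have the bond changes come at the transition state? Judged by how far the bond changes have come at the transition state, 44% on average (under 40% early, over 60% late), the transition state is central; the per cent of the stretch says where it lies on the way, which is another measure.

The atoms to look at next are the same two pairs, C4 with C9 and O6 with C2, where the ring of the drawn product is to close. The point at 98% of the stretch of the path in which the bonds change has an electronic energy at B3LYP-D3(BJ)/def2-SVP in the gas phase of 2.4 kcal/mol below the complex of the two partners, with 1.72 Å for C4-C9 (bond order 0.86), 1.48 Å for O6-C2 (0.92).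

The path goes on beyond the point at 98% of that stretch: the energy there is still 8.1 kcal/mol above the minimum at the product end of the path. Overall, the calculation finds a -10.5 kcal/mol reaction energy in electronic energy between the minima at the two ends of the path at B3LYP-D3(BJ)/def2-SVP in the gas phase.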